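The forecaster thought of a well-matched pair on seeing `COC(=O)C[N:7]=[N+:3]=[N-:6].O=[N+]([O-])[CH:1]=[CH2:5]>>COC(=O)C[N:7]1[N:3]=[N:6][CH2:5][C@H:1]1[N+](=O)[O-]`. As drawn, from left to right, this step is a 1,3-dipolar cycloaddition of an azide to an alkene. Partner A is `COC(=O)C[N:7]=[N+:3]=[N-:6]`, which bears N3, N6 and N7, and partner B is `[CH2:5]=[CH:1][N+](=O)[O-]`, which bears C1 and C5. A chemist reads the drawing like this. N3 is the middle nitrogen of the azide, with N7 and N6 at its two ends, and N7 carries the side chain with the ester group. C1 carries the nitro group, and C5 is the plain methylene end. N7-C1 forms and N6-C5 forms, so two bonds form and a ring of five atoms closes. N7-N3 drops to a single bond, and C1-C5 drops to a single bond.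

The forecaster judged partner B to be strongly electron-poor. It reasoned that the filled orbital of partner A should do the main work, and, mistakenly, that this orbital should have its largest coefficient on N6, whereas in an azide that coefficient lies on the substituted nitrogen, here N7. The empty orbital of partner B should have its largest coefficient on C5, the carbon remote from the nitro group. The forecaster expected N6-C5 to be the shorter contact for that reason. It expected N7-C1 to stay longer, since C1 should be less electrophilic toward N7 and since, by the same mistake, it took N7 for the less nucleophilic end of the azide, when N7 is the more nucleophilic one.

The forecaster argued that the nitro group should pull the empty orbital of partner B down toward the filled orbital of partner A. It judged that the pair should still be slow without a catalyst, and it guessed a figure for the climb above the complex. Both forming bonds should still be long at the saddle point, and partner A should keep much of its linearity. The forecaster concluded that the transition state would be early.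

Now for what the calculation has to say about this pair. Start with the shape of the path. The path has a single stage. The saddle point on it carries a single imaginary frequency of 421i cm-1, and of the stretching of the two forming bonds in the imaginary mode, N7-C1 makes up 41%.

Next, the two contacts that matter to anyone drawing the ring. The optimised structure has N6-C5 measuring 2.01 Å at the transition state. The forecast of 2.10 Å for N6-C5 is 0.09 Å longer than the calculated value and counts as a hit. The other contact is N7-C1 measuring 2.12 Å. The forecast of 2.40 Å for N7-C1 is 0.28 Å longer than the calculated value. In the finished ring the same two bonds appear as N6-C5 measuring 1.48 Å at the product end of the path and N7-C1 measuring 1.43 Å.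

How far have the bonds come? By bond order is meant the Wiberg bond order in the IAO basis, by charge the IAO charge, at B3LYP-D3(BJ)/def2-SVP. The saddle point has N7-C1 with a bond order of 0.34 at the transition state and N6-C5 with a bond order of 0.45. The bonds inherited from the partners stand at N7-N3 with a bond order of 1.43, N3-N6 with a bond order of 2.08 and C1-C5 with a bond order of 1.46. N7-C1 stands at 33% of its change in bond order, and N6-C5 stands at 45% of its change in bond order. The two forming bonds have made 39% of their change in bond order on average. That brings up the look of the transition state. The blind forecast that the transition state would be early holds: the transition state is early. Charge moves between the partners too: partner A has given up 0.06 e of charge at the transition state, and partner B has taken up 0.06 e of charge at the transition state.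

Then the energy, which is what a chemist planning this step wants to see. For all the figures here, what follows is electronic energy at ωB97M-V/def2-TZVP on geometries from B3LYP-D3(BJ)/def2-SVP in the gas phase, with each barrier counted from the complex of the two partners, wherever nothing else is named. What does it cost to bend the two partners into that shape? The electronic distortion energy of partner A at B3LYP-D3(BJ)/def2-SVP in the gas phase, 23.7 kcal/mol, is larger than that of partner B, 8.6 kcal/mol. The 23.7 kcal/mol of electronic energy to distort partner A, the 8.6 kcal/mol of electronic energy to distort partner B and the electronic interaction energy of -23.8 kcal/mol between them add up to the barrier of 8.5 kcal/mol in electronic energy above the separated molecules at B3LYP-D3(BJ)/def2-SVP in the gas phase. Across the whole step there is a reaction energy of -26.1 kcal/mol between the minima at the two ends of the path, in electronic energy at ωB97M-V/def2-TZVP//B3LYP-D3(BJ)/def2-SVP in the gas phase. The climb that decides the matter for this pair is a barrier that comes to 23.1 kcal/mol above the complex of the two partners, in electronic energy at ωB97M-V/def2-TZVP//B3LYP-D3(BJ)/def2-SVP in the gas phase. The blind forecast of 18.0 kcal/mol for the barrier in electronic energy above the complex of the two partners at ωB97M-V/def2-TZVP//B3LYP-D3(BJ)/def2-SVP in the gas phase lies 5.1 kcal/mol under the calculated value.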